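`[CH3:3][OH:7].N#Cc1cccc([C:8](C(F)(F)F)=[O:2])c1`

Both reactions start from the same alcohol, `CO`, and a ketone whose carbonyl carbon C8 carries a trifluoromethyl group and one ring. For the 3-cyanophenyl member the reaction as drawn is `[CH3:3][OH:7].N#Cc1cccc([C:8](C(F)(F)F)=[O:2])c1>>[CH2:3]=[O:7].N#Cc1cccc([C@@H:8](C(F)(F)F)[OH:2])c1`; for the 2-pyridyl member it is `[CH3:3][OH:7].FC(F)(F)[C:8](c1ccccn1)=[O:2]>>[CH2:3]=[O:7].FC(F)(F)[C@H:8](c1ccccn1)[OH:2]`. In each, H3-C3 and O7-H7 break while H3-C8 and H7-O2 form. C3-O7 rises to a double bond and C8-O2 drops to a single bond. The one change is the ring, and it stands directly on C8, an atom that gains a bond. In the 3-cyanophenyl ketone the cyano group sits meta to the ring carbon bonded to C8. In the 2-pyridyl ketone the ring nitrogen sits next to that ring carbon.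

From the structures one would expect the barrier to depend mainly on how electrophilic C8 is. The forecaster reasoned that the shared trifluoromethyl group would do the main work of activation, so that any difference would have to come from the ring. The forecaster expected the meta cyano group to pull on C8 only inductively. The ring nitrogen should withdraw strongly both inductively and through the ring, and that should lower the empty carbonyl orbital that would accept the hydride. The forecaster concluded that the 2-pyridyl ketone would have the lower barrier. The forecaster thought the gap would be held in check, since both rings should withdraw and the trifluoromethyl group should dominate.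

What follows is electronic energy at ωB97M-V/def2-TZVP on geometries from B3LYP-D3(BJ)/def2-SVP in the gas phase wherever nothing else is named, with each barrier counted from the separated molecules. The blind forecast that the 2-pyridyl member would have the lower barrier holds: the barrier in electronic energy above the separated molecules at ωB97M-V/def2-TZVP//B3LYP-D3(BJ)/def2-SVP in the gas phase for the 3-cyanophenyl member, 29.6 kcal/mol, is higher than that for the 2-pyridyl member, 28.5 kcal/mol. On the size of the difference, the blind forecast of 2.0 kcal/mol for the gap by which the 2-pyridyl member would lie below the other, both barriers taken in electronic energy above the separated molecules at ωB97M-V/def2-TZVP//B3LYP-D3(BJ)/def2-SVP in the gas phase, came out 0.9 kcal/mol too large, which counts as a hit. Set side by side, the barrier in electronic energy above the separated molecules at ωB97M-V/def2-TZVP//B3LYP-D3(BJ)/def2-SVP in the gas phase of the 3-cyanophenyl member lies 1.1 kcal/mol above that of the 2-pyridyl member.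

The ring stands on C8. The next bond to ask about is H3-C8, then H7-O2, H3-C3 and O7-H7. The charges are IAO charges and the bond orders are of Wiberg's kind, in the IAO basis, at B3LYP-D3(BJ)/def2-SVP. At the transition state of the 3-cyanophenyl member, H3-C8, H7-O2, H3-C3 and O7-H7 are about equally far along. Turning to the 2-pyridyl ketone, H3-C8, H7-O2, H3-C3 and O7-H7 are about equally far along at the transition state of the 2-pyridyl member. The transition state is central in both members. Atom by atom, the two members are about the same in the mean share of their change in bond order that the four forming and breaking bonds have made, the charge on H3, the charge on C3, the charge on O7, the charge on H7, the charge on C8, the charge on O2 and the synchronicity, all at the transition state.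

Where the step ends is the remaining question for the pair. The reaction energy in electronic energy between the separate, relaxed molecules of the two sides at ωB97M-V/def2-TZVP//B3LYP-D3(BJ)/def2-SVP in the gas phase for the 3-cyanophenyl member, 0.1 kcal/mol, is higher than that for the 2-pyridyl member, -3.5 kcal/mol. One further comparison remains: the barrier in electronic energy above the separated molecules at B3LYP-D3(BJ)/def2-SVP in the gas phase for the 2-pyridyl member, 19.7 kcal/mol, and that for the 3-cyanophenyl member, 20.5 kcal/mol, are about the same.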